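`s1c2c(c(c1NC(NCC)=O)C(N1CCC(N3CCC[C@]4(C(OC(C)(C4)C)=O)C3)CC1)=O)[n:3]ccn2.c1(ccc([CH2:8][Br:5])cc1)F`

N3-C8 and C8-Br5 are the two bonds to track in `s1c2c(c(c1NC(NCC)=O)C(N1CCC(N3CCC[C@]4(C(OC(C)(C4)C)=O)C3)CC1)=O)[n:3]ccn2.c1(ccc([CH2:8][Br:5])cc1)F>>N1(C2CCN(C(c3c4c(ncc[n+:3]4[CH2:8]c4ccc(cc4)F)sc3NC(=O)NCC)=O)CC2)CCC[C@]2(C1)CC(OC2=O)(C)C.[Br-:5]`. N3-C8 forms and C8-Br5 breaks. The change drawn is a substitution of halide by the ring nitrogen of a pyridine-type ring.

Reading the substrate: a six-membered ring with two nitrogens is fused to a five-membered ring holding sulfur. N3 is one of those two ring nitrogens. One neighbour of N3 is a ring carbon bearing hydrogen; the other is a fusion carbon, and that one is bonded to the sulfur-ring carbon carrying the amide carbonyl. The ethyl urea group sits on the sulfur-ring carbon next to sulfur. On the other partner, C8 is a methylene carbon carrying Br5 and the fluorophenyl ring, with fluorine para to C8. In the product, N3 has a formal plus charge and bromide is an anion.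

Open questions: how long are the two bonds at the transition state, which partner gives up charge, and how high does the barrier lie?

Lengths on either side come next. The fluorobenzyl bromide has a C8-Br5 separation of 1.96 Å at the reactant end, and the product has N3-C8 measuring 1.49 Å at the path's end. The saddle point shows lengths of 1.92 Å for N3-C8 and 2.62 Å for C8-Br5 at the transition state.

For the next numbers, GFN2-xTB provided both the charges and the Wiberg bond orders. What are the bond orders of the two bonds? The transition state has a bond order of 0.40 for N3-C8 in the transition structure and a bond order of 0.39 for C8-Br5.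

Which way does charge go between the partners? The substrate has given up charge at the transition state, and the fluorobenzyl bromide has taken up charge at the saddle point.

Now the height. Behind both energies and geometries stands OrbMol v2, a neural network potential. For the energy, the scale is gas-phase electronic energy, from the separate molecules, where nothing else is named. The step has a barrier that comes to 23.4 kcal/mol. The path began from a single starting conformer. The potential imitates ωB97M-V/def2-TZVPD.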